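How high is the barrier in this step? Turn to the drawing before you reach for any figure.

`[RhH:5]<-1(<-[C-:1]#[O+])(<-[C-]#[O+])(<-[CH2:3]=[CH:2]1CN(C(CCC)=O)c1occ(n1)C)<-[P](C(C)(C)C)(C(C)(C)C)C(C)(C)C>>[Rh:5]([C@H:2](CN(c1occ(n1)C)C(CCC)=O)[CH3:3])(<-[P](C(C)(C)C)(C(C)(C)C)C(C)(C)C)(<-[C-:1]#[O+])<-[C-]#[O+]`

What happens here is a hydride shift from rhodium to the end carbon of a bound alkene. What sits on the metal? The ligands on Rh5 at the start include tri-tert-butylphosphine and two carbon monoxide ligands. Coordinates and energies were obtained with OrbMol v2, a neural network potential. As drawn, C3-H5 forms, and Rh5-H5 and Rh5-C3 break. You can also read that Rh5 holds H5 and the alkene C2-C3, and that C2 carries a methylene arm to an amide nitrogen, which also holds a butanoyl group and an oxazole ring with a methyl group. This is a single step of the cycle, from a complex treated as formed.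

A forecaster worked through this step blind, given the structures, the kind of step and a remark on the starting form, and no number. The forecaster took the start for a crowded hydride with the alkene poorly aligned with the metal-hydrogen bond, and reasoned that the alkene had to turn before H5 could reach C3, at a cost in back-donation that merged with the cost of the transfer. Hydrogen migration on rhodium seemed easy in itself, yet here the metal stayed on the substituted C2, which pushed the amidomethyl arm toward the very large phosphine, while the two carbonyl ligands made the metal less hydridic, and these burdens pushed the estimate up. For the end the forecaster pictured a strained, unsaturated branched alkyl that gained a carbon-hydrogen bond and lost its hold on the alkene, with the amide oxygen or the ring nitrogen able to repay part of the debt at the open site, and the balance looked almost even, tipped slightly uphill. The saddle point was imagined as a three-centre arrangement, with Rh5-H5 stretched only slightly and H5 still far from C3, well short of a full bond.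

What did the calculation find? At the start the alkene lies across the line from Rh5 to H5, so its turn is part of the climb. Rh5-H5 is 1.55 Å at the start and 1.61 Å in the transition structure, and at the transition state Rh5-C3 is 2.24 Å. At the transition state C3-H5 is 1.56 Å, at the end 1.09 Å. Rh5-C2 measures 2.12 Å at the saddle, and the angle C2-Rh5-H5 measures 74° in the transition structure. At the start C2-C3 is 1.39 Å, at the saddle point 1.44 Å, at the end 1.53 Å. Rh5-C1 runs from 1.92 Å through 1.95 Å at the saddle to 1.86 Å. Now hold the forecast against these distances. For Rh5-H5 at the saddle the forecast was 1.64 Å, 0.03 Å too long, and for C3-H5 in the transition structure the guess was 1.70 Å, 0.14 Å too long.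

OrbMol v2 imitates ωB97M-V/def2-TZVPD; a small network taught at that level on similar steps corrected its electronic energies. Zero-point energy is missing from the electronic energies, and a hydrogen moves in this step. What does the climb come to? Gas-phase electronic energy is meant, measured from the first minimum. The step carries a barrier that comes to 16.6 kcal/mol. One initial conformer lies behind the barrier. The guess for the barrier, 13.0 kcal/mol, lay 3.6 kcal/mol too low. Counted from the start, the final form is 1.4 kcal/mol lower, and the end faces a barrier of 18.0 kcal/mol for the way back. The guess for end minus start, 1.0 kcal/mol, turned out 2.4 kcal/mol too high. Forms with the ligands rearranged were not computed.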